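`CC[C:6](/[CH:4]=[N:1]/c1cccc(OC)c1)=[N+:9]=[N-:7]`

Take the bonds N1-N7, N1-C4 and C4-C6 and keep your eye on them across this reaction: `CC[C:6](/[CH:4]=[N:1]/c1cccc(OC)c1)=[N+:9]=[N-:7]>>CC[c:6]1[cH:4][n:1](-c2cccc(OC)c2)[n:7][n:9]1`. The step drawn here, read from left to right, is a ring closure of an alpha-diazoimine to a 1,2,3-triazole. What do you have on the left? One chain of five atoms, N1, C4, C6, N9, N7, with an aryl ring on one end. What does C6 carry? An ethyl group, a single bond to C4 and the diazo unit: C6 is double-bonded to N9, which bears the formal plus charge, and N9 is double-bonded to N7, the terminal nitrogen, which bears the formal minus charge. C4 bears one hydrogen and a double bond to N1, the imine nitrogen. And what sits on N1? A phenyl ring, joined through one ring carbon, with a methoxy group at the meta position. Which atoms have to meet? The two ends of the chain, N1 and N7. N1-N7 is the one bond that forms, and it closes the ring. What else changes in the drawing? N1-C4 and C6-N9 each drop to a single bond, and C4-C6 rises to a double bond. On the right stands a five-membered ring of two carbons and three nitrogens, with no formal charges. N1, now a ring atom, bears the aryl ring, C4 its hydrogen and C6 the ethyl group, while N7 now has N1 and N9 as its neighbours. Measured from the minimum at the reactant end of the path, the two barriers share one level, B3LYP-D3(BJ)/def2-SVP, which also gave geometries and harmonic frequencies; the gas counts as ideal, 1 atm, 298.15 K; in this class one molecule passes through the saddle point. To reach a free energy of activation the electronic barrier is corrected for zero-point energy, for thermal enthalpy and, through minus the temperature times its change, for entropy. +0.6 kcal/mol: that is the correction of this step, whose barrier is 6.9 kcal/mol in electronic energy and 7.5 kcal/mol in free energy. A lone molecule gives up neither its translation nor much of its rotation on the way up, so the entropy term stays small: +1.4 kcal/mol. Four in five of 39 counted steps of the class show a correction from +0.2 kcal/mol to +1.1 kcal/mol, median +0.8 kcal/mol; this step's correction lies inside that range. Once 0.8 kcal/mol was added, the electronic barrier came within the margin, 0.6 kcal/mol, of the barrier in free energy in at least four of five counted steps; estimate a further step likewise. For this step the sum is 7.7 kcal/mol, the computed barrier 7.5 kcal/mol: a gap of 0.2 kcal/mol, inside the margin.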